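How do the chair path and the boat path of this ether's rearrangement compare?

Let us start with the drawing, with the labels on it, and take our time over it. The reactant is `COC(=O)O[c:6]1[cH:4][cH:7][c:10]([O:3][CH2:2]/[CH:11]=[CH:9]/C)[cH:1][cH:5]1`. On the ring carbon C10 sits O3, and O3 carries the methylene carbon C2. From C2 the chain runs on to C11, which is double-bonded to C9, and C9 bears a methyl group. Next to C10 in the ring stands C7, a ring carbon with one hydrogen on it. The methyl carbonate group sits on C6, straight across the ring from C10 and two bonds away from C7 by way of C4.

Now walk along the atoms: C7, C10, O3, C2, C11, C9. That is a chain of six atoms with C7 and C9 as its ends, and joining the ends closes a ring of six. C7-C9 is the new bond, and O3-C2 is the bond that breaks. Around them the other bonds have to adjust. C10-O3 rises to a double bond, C2-C11 rises to a double bond, and C11-C9 drops to a single bond. Further changes lie outside the ring of six, in the old ring: C7-C4, C6-C5 and C1-C10 drop to single bonds, and C4-C6 and C5-C1 rise to double bonds. The side chain now hangs on C7 through C9, with a vinyl end made of C11 and C2.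

Both paths make and break the same two bonds, and the drawing of the bonds alone gives you no way to tell them apart. They go by the name of the six-membered array at the transition state: chair on one path, boat on the other. The chair path leads to `[CH2:2]=[CH:11][C@@H:9](C)[C@@H:7]1[CH:4]=[C:6](OC(=O)OC)[CH:5]=[CH:1][C:10]1=[O:3]` and the boat path to `[CH2:2]=[CH:11][C@@H:9](C)[C@H:7]1[CH:4]=[C:6](OC(=O)OC)C=C[C:10]1=[O:3]`. Compare those two drawings atom by atom and you find one difference, the configuration at C7, with C9 drawn alike in both.

The forecaster thought about this fork with the structures alone in hand. The forecaster reasoned that a chair would keep the forming and breaking bonds staggered. It reasoned that a boat would force eclipsing between the allyl fragment and the ring. The forecaster expected that the chair path would have the lower barrier. It thought that the flat, rigid ring would make the eclipsing penalties of the boat smaller. It guessed a single value for the gap between the two barriers from these opposing arguments.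

What follows is electronic energy at ωB97M-V/def2-TZVP on geometries from B3LYP-D3(BJ)/def2-SVP in the gas phase wherever nothing else is named, with each barrier counted from the reactant at its lowest located minimum. On the ordering of the two barriers: the blind forecast that the chair path would have the lower barrier holds: the barrier in electronic energy above the reactant at its lowest located minimum at ωB97M-V/def2-TZVP//B3LYP-D3(BJ)/def2-SVP in the gas phase on the chair path, 38.7 kcal/mol, is lower than that on the boat path, 42.2 kcal/mol. The blind forecast of 3.0 kcal/mol for the gap by which the chair path would lie below the other, both barriers taken in electronic energy above the reactant at its lowest located minimum at ωB97M-V/def2-TZVP//B3LYP-D3(BJ)/def2-SVP in the gas phase, came out 0.5 kcal/mol too small, which counts as a hit.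

Written as a plain difference, the barrier in electronic energy above the reactant at its lowest located minimum at ωB97M-V/def2-TZVP//B3LYP-D3(BJ)/def2-SVP in the gas phase of the boat path lies 3.5 kcal/mol above that of the chair path, and the chair path is favoured over the boat path, of the paths computed.

Now look past the saddle points to the two ring ketones drawn above. The reaction energy in electronic energy between the separate, relaxed molecules of the two sides at ωB97M-V/def2-TZVP//B3LYP-D3(BJ)/def2-SVP in the gas phase on the chair path, 11.2 kcal/mol, and that on the boat path, 10.3 kcal/mol, are about the same.

Next come the transition states themselves, and the question to put to each: how far have C7-C9 and O3-C2 moved? For that we need a yardstick, and here by bond order is meant the Wiberg bond order in the IAO basis, by charge the IAO charge, at B3LYP-D3(BJ)/def2-SVP. On where each structure stands along its own path, the transition state is central in both paths.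

Another measure to look at is the synchronicity of each structure. The synchronicity at the boat transition state, 0.61, is smaller than that at the chair transition state, 0.68.

Then read each structure bond by bond, starting with the chair. At the chair transition state, C7-C9 is less advanced than O3-C2. On the boat side, O3-C2 is further along than C7-C9 at the boat transition state.

One more comparison takes in progress and charges at once. The two paths are about the same in the mean share of their change in bond order that the two forming and breaking bonds have made, the charge on C7, the charge on O3, the charge on C2 and the charge on C9, all at the transition state.

The same two transition states can also be read at the level used for their geometries, and that is the last thing to look at. The barrier in electronic energy above the reactant at its lowest located minimum at B3LYP-D3(BJ)/def2-SVP in the gas phase on the boat path, 34.4 kcal/mol, is higher than that on the chair path, 32.0 kcal/mol.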